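In `C[Si](C)(C)[C:6](=[CH2:1])[CH2:4][O:5][C:9](C)=[S:7]>>C[Si](C)(C)[C:6]([CH2:1][S:7][C:9](C)=[O:5])=[CH2:4]`, S7-C1 forms and O5-C4 breaks. The step drawn here, read from left to right, is a concerted [3,3] rearrangement of an O-allylic thiono compound to the S-allylic thiolo compound. Reading the drawing further, C9-O5 rises to a double bond and S7-C9 drops to a single bond, while in the carbon chain C6-C1 drops to a single bond and C4-C6 rises to a double bond. C9 also carries a methyl group. The trimethylsilyl group stands on C6, the atom joined to both C1 and C4; it is bonded to neither S7 nor O5.

How long are the two bonds at the saddle point? There the reacting atoms form a ring of six atoms, in a chair shape, and the optimised structure has 2.63 Å for S7-C1 and 1.91 Å for O5-C4 at the transition state. For comparison, the ends of the path have O5-C4 measuring 1.44 Å at the reactant end of the path and S7-C1 measuring 1.84 Å at the product end of the path. Charges are IAO charges and bond orders are Wiberg bond orders in the IAO basis, at B3LYP-D3(BJ)/def2-SVP.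

How far has each bond come, and which of them moves first along the path? S7-C1 has covered 28% of the way to its product bond order at the transition state, and O5-C4 has covered 53% of the way to its product bond order. Along the path O5-C4 changes before S7-C1, and along the path the bonds change in one stage. Where between reactant and product does the saddle point lie? This is a central transition state, and the two forming and breaking bonds have made 40% of their change in bond order on average at the transition state.

Does either atom bonded to C9 take up charge on the way? The oxygen side of the ring has a charge of -0.30 e on O5 at the reactant end of the path and a charge of -0.40 e on O5 at the transition state. The sulfur side has a charge of -0.18 e on S7 at the reactant end of the path and a charge of -0.18 e on S7 at the transition state.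

How high is the barrier, and where does the step end? What follows is electronic energy at ωB97X-D/def2-TZVP on geometries from B3LYP-D3(BJ)/def2-SVP in the gas phase wherever nothing else is named, with each barrier counted from the minimum at the reactant end of the path. The calculation gives a 33.7 kcal/mol barrier above the minimum at the reactant end of the path, in electronic energy at ωB97X-D/def2-TZVP//B3LYP-D3(BJ)/def2-SVP in the gas phase. The step closes with a reaction energy between the minima at the two ends of the path, in electronic energy at ωB97X-D/def2-TZVP//B3LYP-D3(BJ)/def2-SVP in the gas phase that comes to -12.9 kcal/mol.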